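On seeing `[OH:8][c:3]1[cH:5][cH:6][nH]c1` and `[O-:8][C:3]1=CN[CH+:6][CH2:5]1`, the forecaster thought of a hydrogen shift inside one molecule. As drawn, H8 leaves the hydroxyl oxygen O8 and ends on the ring carbon C5, the neighbour of the carbon C3 that bears the oxygen. O8-H8 breaks and C5-H8 forms. The product is drawn with a negative formal charge on O8 and a positive one on C6, next to the ring nitrogen.

What would the saddle point look like? The forecaster pictured H8 bridging O8 and C5 in a four-membered arrangement with C3. It reasoned that the two ends of the bridge are fixed by the ring and could not line up well with the hydrogen. Such a shift was expected to be costly.

Where on the path would the saddle point lie? The forecaster reasoned that the ring gives up its cyclic delocalisation and that the charge-separated product should lie above the reactant. It concluded that a climbing step would put the transition state late. The oxygen-hydrogen bond should then be clearly stretched, and the carbon-hydrogen bond was expected to be somewhat shortened for a bridge of this kind.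

How high would the barrier be? The forecaster argued that the four-membered bridge, the lost delocalisation and the charge-separated product should all add to the cost.

Now the optimised structures. The path itself is simple: the path has a single stage. The bond to be made comes up next. In the calculation the hydrogen approaches the carbon to give C5-H8 measuring 1.38 Å at the transition state, on the way to C5-H8 measuring 1.10 Å at the product end of the path. The blind forecast of 1.40 Å for C5-H8 at the transition state was 0.02 Å too long, which counts as a hit.

The bond to be given up is the other side of the bridge. It starts with O8-H8 measuring 0.96 Å at the reactant end of the path, and the saddle point has O8-H8 measuring 1.45 Å at the transition state. On this distance, the forecast of 1.32 Å for O8-H8 was 0.13 Å too short, which counts as a hit.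

How far has each bond come in terms of bond order? For this question, bond orders are Wiberg bond orders in the IAO basis and charges are IAO charges, at B3LYP-D3(BJ)/def2-SVP. The computed values are a bond order of 0.44 for C5-H8 at the transition state and a bond order of 0.30 for O8-H8. In terms of progress, C5-H8 has made 48% of its change in bond order, and O8-H8 has made 66% of its change in bond order. On average the two forming and breaking bonds stand at 57% of their change in bond order. As to the place of the saddle point on the path, the blind forecast that the transition state would be late does not hold: the transition state is central.

The heavy-atom frame of the molecule changes as well. The optimised saddle point carries a bond order of 1.31 for O8-C3 at the transition state, a bond order of 1.05 for C3-C5 and a bond order of 1.24 for C6-C5.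

What remains is the energy, and here what follows is electronic energy at ωB97M-V/def2-TZVP on geometries from B3LYP-D3(BJ)/def2-SVP in the gas phase wherever nothing else is named, with each barrier counted from the minimum at the reactant end of the path. The two ends of the path are separated by a 26.1 kcal/mol reaction energy in electronic energy between the minima at the two ends of the path at ωB97M-V/def2-TZVP//B3LYP-D3(BJ)/def2-SVP in the gas phase. The climb to the saddle point comes out as a barrier in electronic energy above the minimum at the reactant end of the path at ωB97M-V/def2-TZVP//B3LYP-D3(BJ)/def2-SVP in the gas phase that comes to 78.1 kcal/mol. The blind forecast of 68.0 kcal/mol for the barrier in electronic energy above the minimum at the reactant end of the path at ωB97M-V/def2-TZVP//B3LYP-D3(BJ)/def2-SVP in the gas phase was 10.1 kcal/mol too low.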